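Which bonds change in the step `CCC/[N:7]=[C:8](C)/[CH:9]=[C:6](/C)[O:3][C:2](C)=O>>CCC[N:7](/[C:8](C)=[CH:9]\[C:6](C)=[O:3])[C:2](C)=O`, and how high is its barrier? N7-C2 must form and O3-C2 must break. The step drawn here, read from left to right, is a 1,5-shift of an acyl group from oxygen to nitrogen. The reactant is an open chain. O3 is its ester oxygen, bonded to C6 and to the acyl carbon C2, and C2 carries a methyl group and a doubly bonded oxygen. C6 bears a methyl group and is doubly bonded to C9, which bears one hydrogen. C9 is singly bonded to C8, which bears a methyl group. C8 is doubly bonded to N7, the imine nitrogen, and N7 carries a propyl group. In the product N7 bears the propyl group, C8 and the acyl carbon C2, and O3 is a ketone oxygen on C6. C6-O3 rises to a double bond and C9-C6 drops to a single bond. C8-C9 rises to a double bond and N7-C8 drops to a single bond. The geometries come from B3LYP-D3(BJ)/def2-SVP; the barriers, electronic energies in the gas phase, count from the reactant at its lowest located minimum. From B3LYP-D3(BJ)/def2-SVP to B3LYP-D3(BJ)/def2-TZVP this step's barrier goes from 6.5 kcal/mol to 7.2 kcal/mol: by +0.7 kcal/mol. The 146 steps of its class computed alike show +2.0 kcal/mol in the median for that change, eight of ten between +0.8 kcal/mol and +2.7 kcal/mol: this step lies under the lower end of that span. Take the barrier at B3LYP-D3(BJ)/def2-SVP of a next step computed alike and add the median of its class; the barrier at B3LYP-D3(BJ)/def2-TZVP should lie within 1.2 kcal/mol of that: eight of ten or more of the counted steps lay inside. Taken as it is, this step's barrier at B3LYP-D3(BJ)/def2-SVP misses the one at B3LYP-D3(BJ)/def2-TZVP by 0.7 kcal/mol; with the median added it reads 8.5 kcal/mol and misses by 1.3 kcal/mol: outside the allowance; here the barrier at B3LYP-D3(BJ)/def2-SVP taken as it is lies nearer than the sum. This step is itself among the 146 steps counted.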